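The structures in `COC(=O)c1ccc(/[CH:7]=[S+:6]/[O-:4])cc1.CC(=O)[C:5]#[CH:8]>>COC(=O)c1ccc([C@H:7]2[S:6][O:4][C:5](C(C)=O)=[CH:8]2)cc1` place each reacting atom among recognisable groups. In the sulfine, C7 carries one hydrogen and a benzene ring, and that ring holds a methyl ester group at the position para to C7. C7 is doubly bonded to S6, which carries a formal positive charge, and S6 is singly bonded to O4, which carries a formal negative charge. In the alkyne, C5 carries an acetyl group, while C8 carries one hydrogen and is triply bonded to C5.

The step drawn here, read from left to right, is a 1,3-dipolar cycloaddition of a sulfine (a thiocarbonyl oxide) to an alkyne.

As drawn, C7-C8 and O4-C5 are the new bonds, and the product contains a ring of five atoms: C7, S6, O4, C5 and C8. In that ring, S6 lies between C7 and O4, and C8 lies between C7 and C5. C7-S6 drops to a single bond, and C8-C5 is a double bond in the drawn product. S6 and O4 are singly bonded in both drawings. The formal charges are absent from the product. The aryl group remains on C7, and the acetyl group remains on C5, which is now bonded to O4. The methyl ester group stands outside the list of bonds that change, as does the carbonyl of the acetyl group.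

Two conventions apply to what comes next. By bond order is meant the Wiberg bond order in the IAO basis. Unless something else is named, an energy here is an electronic energy at B3LYP-D3(BJ)/def2-SVP in the gas phase, and a barrier is counted from the complex of the two partners.

The atoms to watch are C7 and C8, and with them O4 and C5. In the calculation, at 3% of the stretch of the path in which the bonds change the electronic energy at B3LYP-D3(BJ)/def2-SVP in the gas phase is 6.2 kcal/mol above the complex of the two partners, with C7-C8 at 2.53 Å (bond order 0.08), O4-C5 at 2.60 Å (0.05).

Where does the transition state lie? The transition state comes at 34% of the stretch of the path in which the bonds change. Judged by how far the bond changes have come, the transition state is early. The saddle point carries a barrier of 13.5 kcal/mol in electronic energy above the complex of the two partners at B3LYP-D3(BJ)/def2-SVP in the gas phase. Beside it stands a barrier of 20.5 kcal/mol in electronic energy above the complex of the two partners at ωB97M-V/def2-TZVP//B3LYP-D3(BJ)/def2-SVP in the gas phase.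

Do C7-C8 and O4-C5 change together or one after the other? Along the path O4-C5 lags behind C7-C8. C7-C8 reaches half of its change at 40% of the stretch of the path in which the bonds change, and O4-C5 reaches half of its change at 61% of that stretch.

Attention returns to C7-C8 and O4-C5, the two bonds that close the ring. Subsequently, at 96% of the stretch of the path in which the bonds change the electronic energy at B3LYP-D3(BJ)/def2-SVP in the gas phase is 36.4 kcal/mol below the complex of the two partners, with C7-C8 at 1.55 Å (bond order 0.98), O4-C5 at 1.46 Å (0.96). The point at 96% of that stretch is not the path's end: its energy stands 22.1 kcal/mol above the minimum at the product end of the path. The step has a reaction energy in electronic energy between the minima at the two ends of the path at B3LYP-D3(BJ)/def2-SVP in the gas phase that comes to -58.5 kcal/mol. Oxidised sulfur needs a larger basis than def2-SVP. B3LYP-D3(BJ)/def2-SVP puts this step's reaction energy too low: on the same geometries ωB97M-V/def2-TZVP gives -50.7 kcal/mol.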